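Student: How much does the barrier of this step change from one level of theory to another?

Tutor: Begin with the ring of atoms in which the bonds change, and read it from the reaction as drawn, `C[C:2](C)=[N+:3]=[N-:9].C/[CH:7]=[CH:4]/C1CCC1>>C[C:2]1(C)[N:3]=[N:9][C@@H:4](C2CCC2)[C@@H:7]1C`. At the saddle point the reacting atoms C2, N3, N9, C4 and C7 form a ring of five atoms. As drawn, from left to right, this step is a 1,3-dipolar cycloaddition of a diazo compound to an alkene.

Now look at each partner. In `C[C:2](C)=[N+:3]=[N-:9]`, C2 carries two methyl groups and a double bond to N3, and N3 has a double bond to the terminal N9. The formal plus charge stands on N3, the formal minus charge on N9. In `C/[CH:7]=[CH:4]/C1CCC1`, the double bond joins C7, which carries a methyl group, to C4, which carries the cyclobutyl ring. Two bonds form: C2-C7 and N9-C4. C7-C4 drops to a single bond, and C2-N3 drops to a single bond.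

The saddle point and the minima on both sides were optimised at B3LYP-D3(BJ)/def2-SVP. The levels ωB97X-D/def2-SVP and ωB97X-D/def2-TZVP are single points on those geometries. Two questions are open for this one saddle point: what does each change of level do to the barrier, and how high is the barrier at each level? The setting, unless another is named: electronic energy, B3LYP-D3(BJ)/def2-SVP, the gas phase, with a barrier measured from the separated molecules.

Their names give the order of the levels: first the functional changes, then the basis set as well. For the first of these changes, from B3LYP-D3(BJ)/def2-SVP to ωB97X-D/def2-SVP//B3LYP-D3(BJ)/def2-SVP the barrier, counted from the separated molecules, rises by 2.9 kcal/mol; both barriers are in electronic energy in the gas phase. For the second, from B3LYP-D3(BJ)/def2-SVP to ωB97X-D/def2-TZVP//B3LYP-D3(BJ)/def2-SVP the barrier, counted from the separated molecules, rises by 5.4 kcal/mol; both barriers are in electronic energy in the gas phase.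

How high, then, is the barrier itself? On the geometries optimised at B3LYP-D3(BJ)/def2-SVP, the saddle point's and those of the minima on both sides, the barrier in electronic energy above the separated molecules in the gas phase comes to 11.3 kcal/mol at B3LYP-D3(BJ)/def2-SVP, 14.2 kcal/mol at ωB97X-D/def2-SVP and 16.7 kcal/mol at ωB97X-D/def2-TZVP.

One more question remains: what energy separates the two sides of the step, level by level? The calculation starts with a -36.3 kcal/mol reaction energy at B3LYP-D3(BJ)/def2-SVP in the gas phase, in electronic energy, between the separate, relaxed molecules of the two sides. Next comes a -44.6 kcal/mol reaction energy at ωB97X-D/def2-SVP//B3LYP-D3(BJ)/def2-SVP in the gas phase, in electronic energy, between the separate, relaxed molecules of the two sides. The third entry is a -40.4 kcal/mol reaction energy at ωB97X-D/def2-TZVP//B3LYP-D3(BJ)/def2-SVP in the gas phase, in electronic energy, between the separate, relaxed molecules of the two sides.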